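`C[C:1]#[N+:7][C-:6](c1ccco1)[CH:8]=[C:9](C)[CH3:4]>>C/[CH:1]=[N:7]/[C:6](c1ccco1)=[CH:8]\[C:9](C)=[CH2:4]`

`C[C:1]#[N+:7][C-:6](c1ccc(Cl)cc1)[CH:8]=[C:9](C)[CH3:4]>>C/[CH:1]=[N:7]/[C:6](c1ccc(Cl)cc1)=[CH:8]\[C:9](C)=[CH2:4]`

The pair shown is made of two reactions of a single class: each time, from left to right as drawn, a [1,6] shift of hydrogen from a methyl group, cis to the dipole on the far carbon of the vinyl group, to the nitrile carbon of a C-vinyl nitrile ylide, giving a 2-azatriene.

Both reactions share one labelled framework: a chain of six heavy atoms runs from C1 through N7, C6, C8 and C9 to C4, and every bond change named here applies to the 2-furyl member and the 4-chlorophenyl member alike. The left-hand side of each is a single molecule with two formal charges, positive on N7 and negative on C6. A triple bond joins the nitrile carbon C1 to N7, C4 is a methyl carbon carrying H4, and C9 is doubly bonded to C8. The right-hand side of each is a single molecule with no formal charges. H4-C1 is a new bond, and H4-C4 is gone. The triple bond of the left-hand side is a double bond on the right-hand side. C4-C9 and C8-C6 are single on the left and double on the right, and C9-C8 is double on the left and single on the right. The one group that is changed stands on C6: a 2-furyl group in the 2-furyl member, a 4-chlorophenyl group in the 4-chlorophenyl member. On each side this group is bonded directly to C6, an atom of C8-C6. C6 is separated from C1 by N7, and from C4 by C8 and C9.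

The four numbers rest on the structures optimised in the gas phase; either member's reaction energy is a difference between the reactant and the product, each at its lowest located minimum: right-hand side less left-hand side; lower means more negative or less positive, and a lower member is named only where the two differ by more than 1.0 kcal/mol; what is compared throughout is the electronic reaction energy at B3LYP-D3(BJ)/def2-SVP. In the gas phase, -20.5 kcal/mol is computed as the reaction energy of the 2-furyl member, -18.6 kcal/mol as that of the 4-chlorophenyl member: a difference of 1.9 kcal/mol, and the 2-furyl member lies lower. The 2-furyl member has a reaction energy of -20.8 kcal/mol in a conductor-like polarizable continuum model of acetonitrile, the 4-chlorophenyl member one of -18.4 kcal/mol: the 2-furyl member is lower in reaction energy by 2.4 kcal/mol. The difference, the 4-chlorophenyl member's reaction energy less the 2-furyl member's, is itself a reaction energy: that of a formal exchange, the 4-chlorophenyl member's reaction run forwards and the 2-furyl member's run backwards. Putting the conductor-like model of acetonitrile in place of the gas phase shifts the 2-furyl member's reaction energy by -0.3 kcal/mol and the 4-chlorophenyl member's by +0.2 kcal/mol; the difference between the two changes by 0.5 kcal/mol, from +1.9 kcal/mol to +2.4 kcal/mol. In this class, where 123 pairs of 113 reactions are counted, a pair's difference changes by a median of 0.3 kcal/mol, against 0.3 kcal/mol for a reaction energy alone, both as sizes; in eight pairs out of ten the change is 0.7 kcal/mol or less; a lower member can be named in the gas phase in 88 pairs: in the conductor-like model of acetonitrile the same member is lower in 78, the other in none, and the call is too close in 10; this pair is one of the pairs counted for the class. In the case of one more pair from this class, take the difference as it stands in the gas phase and use that value in the conductor-like model of acetonitrile: eight pairs out of ten stay within 0.7 kcal/mol; in 78 of the 88 ranked pairs the lower member stays the same; single reaction energies are shifted no more than differences in this class: 0.3 kcal/mol against 0.3 kcal/mol in the median; the 0.7 kcal/mol reflects how the differences scatter, not how accurate the continuum model is. Carried over unchanged, this pair's difference would be off by 0.5 kcal/mol, within the 0.7 kcal/mol allowed; the ranking is the same both times: the 2-furyl member lies lower in the gas phase and in the conductor-like model of acetonitrile.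

How often such an estimate holds was counted on some computed cases of the class; for further cases it may hold less often.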